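A: Look at what sits on the reacting atoms in `C1CC1[C:3](COC/[CH:5]=[CH:4]/[CH:2]=[CH2:1])=[CH2:6]>>C1CC1[C@@:3]12COC[C@H:5]1[CH:4]=[CH:2][CH2:1][CH2:6]2`. C3 carries a cyclopropyl group and a methylene of the ether chain, and it is double-bonded to the terminal methylene C6. C5 holds the other end of that chain, and the diene runs C5, C4, C2, C1.

B: What must change?

A: C1-C6 and C5-C3 form. C2-C4 rises to a double bond, while C1-C2, C4-C5 and C6-C3 each drop to a single bond. The product `C1=C[C@@H]2COC[C@@]2(C2CC2)CC1` has a six-membered carbon ring fused to a five-membered ring that holds the oxygen.

A: The step drawn here, read from left to right, is an intramolecular Diels-Alder reaction.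

A: At the saddle point the ring fusion is trans.

B: How hard should that be, judging from the structures alone?

A: The forecaster judged the alkene to be electronically plain, with no activating group. It expected an orbital match no better than in the parent hydrocarbon case. The forecaster reasoned that the short ether tether would force a twisted approach and that the cyclopropyl group would add cost beside the future quaternary carbon. Those costs should raise the barrier above that of an intermolecular reaction.

B: And the energy of the whole step?

A: The forecaster reasoned that trading two pi bonds for two sigma bonds should pay strongly. It expected the fused frame and the quaternary carbon to take some of that back, and it thought the trans fusion reasonably comfortable.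

B: Then fix the terms. What does a quoted energy refer to?

A: The level is ωB97M-V/def2-TZVP//B3LYP-D3(BJ)/def2-SVP in the gas phase, the energies are given in electronic energy and a barrier is counted from the reactant at its lowest located minimum, unless something else is named.

B: And the bare number?

A: The calculation finds a barrier of 26.7 kcal/mol in electronic energy above the reactant at its lowest located minimum at ωB97M-V/def2-TZVP//B3LYP-D3(BJ)/def2-SVP in the gas phase. The blind forecast of 27.0 kcal/mol for the barrier in electronic energy above the reactant at its lowest located minimum at ωB97M-V/def2-TZVP//B3LYP-D3(BJ)/def2-SVP in the gas phase came out 0.3 kcal/mol too high, which counts as a hit.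

B: What about zero-point energy?

A: The step then shows a barrier of 27.7 kcal/mol in electronic energy with zero-point energy above the reactant at its lowest located minimum at ωB97M-V/def2-TZVP//B3LYP-D3(BJ)/def2-SVP in the gas phase.

B: Enthalpy?

A: Next comes a barrier of 26.2 kcal/mol in enthalpy above the reactant at its lowest located minimum at ωB97M-V/def2-TZVP//B3LYP-D3(BJ)/def2-SVP in the gas phase.

B: And free energy?

A: The harmonic treatment yields a barrier of 31.7 kcal/mol in free energy (harmonic, 1 atm) above the reactant at its lowest located minimum at ωB97M-V/def2-TZVP//B3LYP-D3(BJ)/def2-SVP in the gas phase. A second treatment of the low modes gives a barrier of 30.1 kcal/mol in free energy (low modes after Grimme, 1 atm) above the reactant at its lowest located minimum at ωB97M-V/def2-TZVP//B3LYP-D3(BJ)/def2-SVP in the gas phase.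

B: What is the standard state about?

A: A standard state is, for a dissolved species, the reference concentration at which a free energy is quoted. The harmonic route at that reference gives a barrier of 31.7 kcal/mol in free energy (harmonic, 1 M) above the reactant at its lowest located minimum at ωB97M-V/def2-TZVP//B3LYP-D3(BJ)/def2-SVP in the gas phase. The other route gives a barrier of 30.1 kcal/mol in free energy (low modes after Grimme, 1 M) above the reactant at its lowest located minimum at ωB97M-V/def2-TZVP//B3LYP-D3(BJ)/def2-SVP in the gas phase.

B: Where does the step lead?

A: The step delivers a reaction energy that comes to -28.8 kcal/mol in electronic energy between the minima at the two ends of the path at B3LYP-D3(BJ)/def2-SVP in the gas phase. It also has a reaction energy that comes to -33.4 kcal/mol in electronic energy between the minima at the two ends of the path at ωB97M-V/def2-TZVP//B3LYP-D3(BJ)/def2-SVP in the gas phase. A third figure is a reaction energy that comes to -33.6 kcal/mol in electronic energy between the reactant and the product, each at its lowest located minimum at ωB97M-V/def2-TZVP//B3LYP-D3(BJ)/def2-SVP in the gas phase. The blind forecast of -33.0 kcal/mol for the reaction energy in electronic energy between the reactant and the product, each at its lowest located minimum at ωB97M-V/def2-TZVP//B3LYP-D3(BJ)/def2-SVP in the gas phase came out 0.6 kcal/mol too high, which counts as a hit.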